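`C[C:8]1=[CH:4][NH:3]C(=O)C1`

Single change: the group on C8 is a methyl in `CC1=CNC(=O)C1` and a hydrogen in `O=C1CC=CN1`. Everything else in the five-membered lactam ring is identical as drawn. The labelled step for the methyl member is `C[C:8]1=[CH:4][NH:3]C(=O)C1>>C[C@H:8]1CC(=O)[NH+:3]=[C-:4]1`, and for the hydrogen member `O=C1C[CH:8]=[CH:4][NH:3]1>>O=C1C[CH2:8][C-:4]=[NH+:3]1`.

Reading the drawings. In the reactant H4 is bonded to C4, the ring carbon next to N3, and C8 and C4 share the double bond. In the product the former H4 is bonded to C8. C8-H4 forms, C4-H4 breaks. C8-C4 drops to a single bond, and C4-N3 rises to a double bond. The product is drawn with a formal negative charge on C4 and a formal positive charge on N3. At the saddle point C8, C4 and H4 make a three-membered ring, with N3 outside it. The varied group is therefore on an atom that itself receives a bond, the carbon that takes H4.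

Questions to keep open. What does a methyl on the receiving carbon do to the barrier? Does the charge at C8 respond, and does C4 respond with it? Where does each member's product stand in energy?

Conventions before any energy: the level is ωB97X-D3/def2-TZVP in the gas phase and the energies are given in electronic energy, unless something else is named; a barrier is counted from the reactant as the data set optimised it. The energies at ωB97X-D3/def2-TZVP are those of the data set of Grambow, Pattanaik and Green; the set checked for each saddle point that the motion of the imaginary mode fits the bonds that change and reports no path followed down from any of them; bond orders, charges and any energy named at B3LYP-D3(BJ)/def2-SVP are ours, on the data set's geometries.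

For the barrier, from the hydrogen member to the methyl member the barrier in electronic energy at ωB97X-D3/def2-TZVP in the gas phase (above the reactant as the data set optimised it) goes down by 1.1 kcal/mol, from 61.0 kcal/mol to 59.9 kcal/mol.

Now the two saddle points side by side. On definitions: by bond order is meant the Wiberg bond order in the IAO basis, by charge the IAO charge, at B3LYP-D3(BJ)/def2-SVP on the data set's geometries. The group stands on C8. The bond to ask about next is C8-H4, and then its partner C4-H4. For these two bonds, the two members are about the same in the mean share of their change in bond order that the two forming and breaking bonds have made, the charge on H4 and the synchronicity, all at the transition state. On where the saddle point stands between the two sides, the transition state is central in both members.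

What differs is the carbon bearing the group: the charge on C8 at the transition state of the methyl member, 0.03 e, is more positive than that at the transition state of the hydrogen member, -0.15 e. The neighbouring carbon that gives up H4 carries -0.23 e on C4 at the transition state of the methyl member, set against -0.21 e on C4 at the transition state of the hydrogen member.

Remaining item, the product side: the reaction energy in electronic energy at ωB97X-D3/def2-TZVP in the gas phase (between the two sides as the data set optimised them) for the hydrogen member, 34.6 kcal/mol, is lower than that for the methyl member, 37.1 kcal/mol.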